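The step is drawn here: `[Pd:6](<-[P:5](c1ccccc1-c1c(cccc1OC)OC)(C1CCCCC1)C1CCCCC1)([Br:3])[C@@H:4](C(OC)=O)[CH2:1]c1c(Cl)[nH]c(c1)C(N[C@H]1CCc2c(C1)sc(n2)N)=O>>[PdH:6]<-1(<-[CH:4](=[CH:1]1c1cc(C(N[C@H]2CCc3nc(sc3C2)N)=O)[nH]c1Cl)C(OC)=O)(<-[P:5](C1CCCCC1)(c1c(cccc1)-c1c(OC)cccc1OC)C1CCCCC1)[Br:3]`. At one end of the structure an amino group sits on a thiazole, and that thiazole is fused to a carbon ring. A stereocentre on the carbon ring bears the nitrogen of an amide, whose carbonyl leads on to a pyrrole. The pyrrole keeps the hydrogen on its nitrogen, and the carbons on either side of that nitrogen carry the amide and a chlorine. The carbon next to the chlorine is bonded to C1, which bears H1 and is bonded to C4. C4, a second drawn stereocentre, carries a methyl ester and is bonded to Pd6, the metal. The step is a beta-hydride elimination at palladium. In the starting complex Pd6 carries a dimethoxybiphenylyl dicyclohexylphosphine and bromide. The origin of both geometries and energies is OrbMol v2, a neural network potential. On the phosphine, P5 carries two cyclohexyl rings and a phenyl ring, and the methoxy groups lie on the outer phenyl ring, on both sides of its link to the inner one. By the drawing, Pd6-H1 forms, and C1-H1 breaks; C1 joins Pd6 as part of the bound alkene. The ester stays on C4 and the pyrrole on C1 throughout.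

Does the metal touch H1 before the step begins? It is not drawn, but at the start H1 and C1 are already held by Pd6, an agostic contact. Which atoms stand across the metal from each other? At the start C4 stands across Pd6 from P5, at the end the former H1 from Br3, and no rearranged form was calculated. How do the ester and the pyrrole lie on the new alkene? The bound alkene ends with its two groups on opposite sides of the double bond.

The moving hydrogen opens the account of the geometry. At the start C1-H1 is 1.18 Å, at the transition state 1.66 Å, and at the transition state Pd6-H1 is 1.56 Å, at the end 1.52 Å. The metal contacts with the carbon pair come next. Pd6-C1 passes from 2.36 Å at the start to 2.25 Å at the saddle, while Pd6-C4 is 2.03 Å at the start, 2.13 Å in the transition structure and 2.37 Å at the end. C4-C1 passes from 1.49 Å at the start to 1.41 Å at the saddle and to 1.36 Å at the end. The remaining ligands complete the picture. Pd6-P5 passes from 2.41 Å at the start to 2.35 Å at the transition state and to 2.26 Å at the end, and Pd6-Br3 moves from 2.46 Å through 2.52 Å in the transition state to 2.55 Å.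

The energies come last. OrbMol v2 aims to copy ωB97M-V/def2-TZVPD, and a small network taught at this level on similar steps corrected the electronic energies. The electronic energies contain no zero-point energy, and a hydrogen moves in this step. Barriers start from the starting minimum, as gas-phase electronic energy. The path opens with a climb of 3.8 kcal/mol to the saddle point. A single starting conformer underlies the barrier. The step ends 2.7 kcal/mol below its start. This is a single step of the cycle, from a complex treated as already formed.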